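The forecaster thought at once of a ring opening joined to a hydrogen shift between neighbouring atoms. Let us put the structures on the board ourselves. The reactant is `O[N:1]1C[CH:9]1[NH2:5]`, a three-membered ring of N1, C9 and a methylene carbon. N1 carries a hydroxyl group, and C9 carries H9 and the amino nitrogen N5. The product is `O[NH:1]C[C-:9]=[NH2+:5]`, an open chain. Between the two drawings N1-H9 forms, C9-H9 breaks and C9-N1 breaks. In the product drawing C9 has a formal negative charge and N5 a formal positive one, with a double bond drawn between them.

Now the forecast. The forecaster reasoned that two strong bonds are given up for a single new one. It expected the opening of the small ring and the lone pair on N5 to pay back only part of that cost. The forecaster argued that a hydrogen shift between adjacent atoms needs a tight three-centre arrangement, which it thought to be costly in itself. It also reasoned that the back reaction should have a barrier of its own, and that this would stack upon the energy of the product. The forecaster thought the hydroxyl group on N1 and the amino group on C9 would help somewhat, so it would not go beyond its figure. Because the forecaster pictured the product far above the reactant, it expected a late transition state. The forecaster therefore expected H9 to sit close to N1 and to be clearly pulled away from C9.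

The RGD1 data set gives the saddle point and the energies: electronic energies at B3LYP-D3/TZVP in the gas phase, each side as the set optimised it. Ours, on the set's geometries, are the bond orders (Wiberg, IAO basis) and the IAO charges, at B3LYP-D3(BJ)/def2-SVP. The set assigned the saddle point to this reaction with a trained classifier, and it reports no path followed from it at a DFT level.

We begin with the geometry at the saddle point, where the reacting atoms N1, C9 and H9 make up a ring of three atoms. The new bond to nitrogen appears in the optimised structure as N1-H9 measuring 1.33 Å at the transition state. On that distance, the forecast of 1.15 Å for N1-H9 is 0.18 Å shorter than the calculated value. For the bond that hydrogen gives up, the calculation finds C9-H9 measuring 1.32 Å. The forecast of 1.55 Å for C9-H9 is 0.23 Å longer than the calculated value. The ring bond completes the triangle, with C9-N1 measuring 1.98 Å.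

What do the bond orders say of the same picture? We read N1-H9 with a bond order of 0.39. For the two breaking bonds, the bond order of C9-H9 at the transition state, 0.52, and that of C9-N1, 0.54, are about the same. The bond from C9 to the amino nitrogen is the fourth one to look at, and we find C9-N5 with a bond order of 1.31 at the transition state.

How far has each bond come? Here N1-H9 stands at 43% of its change in bond order, and C9-H9 stands at 44% of its change in bond order. For the ring bond, C9-N1 stands at 45% of its change in bond order. Pooling them, on average the three forming and breaking bonds stand at 44% of their change in bond order. As to the character of the saddle point, the blind forecast that the transition state would be late does not hold: this is a central transition state.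

That leaves the energies. The step has a reaction energy that comes to 19.2 kcal/mol. Seen from the other side, the way back has a reverse barrier of 30.4 kcal/mol above the product. In the forward direction the data set has a barrier of 49.6 kcal/mol above the reactant. On this height, the blind forecast of 70.0 kcal/mol for the barrier lies 20.4 kcal/mol over the calculated value.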